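Here is the reaction; start with the groups that sit at and next to its reacting atoms: `C[C:9]1=[CH:4][CH2:12][CH2:6][CH:1]=[C:11]1c1cccnc1.[CH:3]#[CH:5]>>C[c:9]1[cH:4][cH:12][cH:6][cH:1][c:11]1-c1cccnc1.[CH2:3]=[CH2:5]`. The step drawn here, read from left to right, is a transfer of two hydrogens from a cyclohexadiene to an alkyne, drawn as one step. What sits at the carbons that give up hydrogen? In the six-membered ring of `C[C:9]1=[CH:4][CH2:12][CH2:6][CH:1]=[C:11]1c1cccnc1`, C12 and C6 are neighbouring methylene carbons, each bearing two hydrogens and joined to each other by the single bond C12-C6. Beside them stand two ring CH carbons, C4 bonded to C12 and C1 bonded to C6. Each of these carries a ring double bond, C4 to C9 and C1 to C11. What do C9 and C11 carry? C9 bears a methyl group, C11 bears a pyridine ring through one of that ring's carbons, and the single bond C11-C9 links the two double bonds. The other molecule, `[CH:3]#[CH:5]`, is acetylene: C3 and C5 are joined by a triple bond, and each bears one hydrogen. Which bonds change? H12-C12 and C6-H6 break, taking one hydrogen from each methylene carbon. H12 goes to C3 and H6 goes to C5, and H12-C3 and H6-C5 form. What is new in the products? `C[c:9]1[cH:4][cH:12][cH:6][cH:1][c:11]1-c1cccnc1` carries a benzene ring in place of the diene ring, with C12 and C6 each bearing one hydrogen. `[CH2:3]=[CH2:5]` is ethylene, in which C3-C5 drops to a double bond and C3 and C5 each bear two hydrogens. On geometries from B3LYP-D3(BJ)/def2-SVP throughout: electronic energies in the gas phase, with barriers from the separated molecules. At M06-2X/def2-TZVP this step's barrier is 33.8 kcal/mol, at ωB97M-V/def2-TZVP 34.3 kcal/mol: a move by +0.5 kcal/mol. Computed alike, 46 steps of its class show a median move of 0.0 kcal/mol; eight of ten moves range from -0.4 kcal/mol to +0.6 kcal/mol: this step lies inside that span. A small median move, 0.0 kcal/mol: the allowance is what to mind; on a next step computed alike the M06-2X/def2-TZVP barrier and the class's median together estimate the barrier that ωB97M-V/def2-TZVP would give, allowance 0.6 kcal/mol: among the steps counted the allowance covered eight of ten or more. This step's own barriers, 33.8 kcal/mol at M06-2X/def2-TZVP and 34.3 kcal/mol at ωB97M-V/def2-TZVP, differ by 0.5 kcal/mol; counting the median in, the sum is 33.8 kcal/mol, the distance 0.5 kcal/mol: within the allowance. This step is one of the 46 steps counted.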